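`[CH:9]#[N+:3][O-:1].Fc1ccc([C:8](c2ccccc2)=[S:4])cc1`

C9 of `[CH:9]#[N+:3][O-:1]` bears one hydrogen atom, and C8 of `Fc1ccc([C:8](c2ccccc2)=[S:4])cc1` bears a phenyl ring and a para-fluorophenyl ring. The product side is `Fc1ccc([C@@:8]2(c3ccccc3)[O:1][N:3]=[CH:9][S:4]2)cc1`. As drawn, from left to right, this step is a 1,3-dipolar cycloaddition of a nitrile oxide to a thiocarbonyl group. The nitrile oxide is a chain of C9, N3 and O1, with a triple bond between C9 and N3, a formal positive charge on N3 and a formal negative charge on O1. The thiocarbonyl partner is a neutral diaryl thioketone in which C8 has three neighbours: S4, joined by a double bond, and one carbon of each aryl ring. The fluorine atom stands para to C8 on its ring. The product is one neutral molecule built on a ring of five atoms, in the sequence C8, O1, N3, C9, S4. Two bonds are new on the product side: C9-S4 joins the carbon end of the nitrile oxide to sulfur, and O1-C8 joins its oxygen end to the thiocarbonyl carbon. No pair of atoms bonded in the reactants is separated in the product. S4-C8 drops to a single bond. C9-N3 is a triple bond in the reactant and a double bond in the product, where C9 has S4, N3 and its hydrogen atom as neighbours. The formal charges on N3 and O1 are absent from the product as drawn. C8 carries four different groups in the product, O1, S4 and the two aryl rings, and the drawing gives this new stereocentre one configuration. All energies are electronic energies in the gas phase; a reaction energy is the difference between the separate, relaxed molecules of the two sides; both levels are run on one set of geometries, from B3LYP-D3(BJ)/def2-SVP. From B3LYP-D3(BJ)/def2-SVP to ωB97M-V/def2-TZVP this step's reaction energy goes from -33.2 kcal/mol to -41.6 kcal/mol; that is a shift of -8.4 kcal/mol. Among the 74 steps counted for this class, shifts run from -9.7 kcal/mol to -6.6 kcal/mol in eight cases of ten, with a median of -7.6 kcal/mol; not among those counted, this step lies inside that span. With a further step of this class in hand, the reaction energy at ωB97M-V/def2-TZVP is estimated as the one at B3LYP-D3(BJ)/def2-SVP less 7.6 kcal/mol, with a margin of 2.1 kcal/mol, as far as that span reaches from the median; the margin is on the shift between the two levels alone, not on how accurate either level is. This step by the rule: -33.2 kcal/mol less 7.6 kcal/mol comes to -40.8 kcal/mol, where ωB97M-V/def2-TZVP gives -41.6 kcal/mol; the two values lie 0.8 kcal/mol apart, inside the margin; without the median shift the two values lie 8.4 kcal/mol apart.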